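`N#Cc1ccc[c:3]([S@+:9]([CH2-:7])[CH2:5][CH3:8])c1`

The bonds to be made and broken lie among H8, C7, C8, C5 and S9 in `N#Cc1ccc[c:3]([S@+:9]([CH2-:7])[CH2:5][CH3:8])c1>>N#Cc1ccc[c:3]([S:9][CH3:7])c1.[CH2:5]=[CH2:8]`. The step drawn here, read from left to right, is an alpha',beta elimination of a free sulfonium ylide over five centres, the ylide carbon taking the beta hydrogen, giving an alkene and a sulfide. The left side is a single molecule, a sulfonium ylide. Its sulfur, S9, bears the formal positive charge and three carbon partners: the methylene carbon C7, which bears the formal negative charge; the ethyl group made up of C5 and C8; and a benzene ring, joined through C3. A cyano group stands on a ring carbon meta to C3. S9 is drawn as a stereocentre. Within the ethyl group, C5 is the methylene carbon bonded to S9, and C8 is the methyl carbon, holding H8 and two further hydrogens. The right side is two neutral molecules. One is the sulfide, in which S9 has two carbon partners, C3 and C7, and C7 is now a methyl carbon holding the former H8. The other is ethene, built from C5 and C8. H8 passes from C8 to C7: H8-C7 is the new bond, and H8-C8 is lost. C5-S9 breaks, and C8-C5 rises to a double bond. The comparison is of electronic energies in the gas phase; both levels are run on one set of geometries, from B3LYP-D3(BJ)/def2-SVP; reaction energies are differences between the separate, relaxed molecules of the two sides. From B3LYP-D3(BJ)/def2-SVP to B3LYP-D3(BJ)/def2-TZVP this step's reaction energy goes from -30.2 kcal/mol to -27.9 kcal/mol: a shift of +2.3 kcal/mol. Over 62 counted steps of this class, the same change of level shifts the reaction energy by +1.6 kcal/mol in the median, by +0.6 kcal/mol to +2.6 kcal/mol in eight of ten; not among those counted, this step lies inside that span. For a further step in this class, the reaction energy at B3LYP-D3(BJ)/def2-TZVP is estimated as the one at B3LYP-D3(BJ)/def2-SVP plus 1.6 kcal/mol, give or take 1.0 kcal/mol (how far that span reaches from its median); that margin is on the change of level alone; a margin of more than half the median (1.0 kcal/mol on 1.6 kcal/mol) leaves the sign of the shift settled in eight cases of ten and its size open between +0.6 kcal/mol and +2.6 kcal/mol: what carries over is which way, not how far. On this step: -30.2 kcal/mol plus 1.6 kcal/mol gives -28.6 kcal/mol; the calculation at B3LYP-D3(BJ)/def2-TZVP has -27.9 kcal/mol, 0.7 kcal/mol away, inside the margin; taken over unchanged, the value at B3LYP-D3(BJ)/def2-SVP would lie 2.3 kcal/mol from the one at B3LYP-D3(BJ)/def2-TZVP.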